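`CC#C[C:8](=O)[C:5]#[N:6]`

One position varies in this series, the group on C8, and four groups are tried there: prop-1-ynyl, tert-butyl, 1-iminoethyl and isocyanato. Before any number is worth asking for, what has to be known is what stays the same.

Take the prop-1-ynyl member as the pattern: `CC#C[C:8](=O)[C:5]#[N:6]>>CC#C[C:8](=O)[N+:6]#[C-:5]`. C8 is the carbonyl carbon. In the reactant it holds the cyano group through C5; in the product it holds the same two atoms through N6, with a formal positive charge on N6 and a formal negative charge on C5. One bond, C8-N6, forms, and one bond, C8-C5, breaks. The three reacting atoms form a ring of three atoms at the transition state. The oxygen on C8 stays where it is.

What differs, then? In every member the varied group is bonded directly to C8, the atom that gives up one bond and takes up the other. In `CC#C[C:8](=O)[C:5]#[N:6]` the atom attached to C8 is a triply bonded carbon. In `CC(C)(C)[C:8](=O)[C:5]#[N:6]` it is a carbon with three methyl groups. In `[H]/N=C(/C)[C:8](=O)[C:5]#[N:6]` it is a carbon doubly bonded to a nitrogen that bears a hydrogen. In `[N:6]#[C:5][C:8](=O)N=C=O` it is a nitrogen, the end of a cumulated chain of three atoms. As drawn, three members link to C8 through carbon and one through nitrogen; three of the attached atoms carry a multiple bond and one carries single bonds alone.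

How high is the climb in each case? An energy means nothing until its convention is fixed: barriers are counted from the minimum at the reactant end of the path; unless something else is named they are given in electronic energy, in the gas phase, at ωB97M-V/def2-TZVP//B3LYP-D3(BJ)/def2-SVP. With that settled, the members stand in rising order of the barrier in electronic energy above the minimum at the reactant end of the path at ωB97M-V/def2-TZVP//B3LYP-D3(BJ)/def2-SVP in the gas phase: the tert-butyl member, 39.8 kcal/mol; the 1-iminoethyl member, 41.5 kcal/mol, and the prop-1-ynyl member, 42.4 kcal/mol, and the isocyanato member, 42.5 kcal/mol, about the same. How wide is the whole spread? The calculation gives a range of 2.7 kcal/mol between the lowest and the highest value of the barrier in electronic energy above the minimum at the reactant end of the path at ωB97M-V/def2-TZVP//B3LYP-D3(BJ)/def2-SVP in the gas phase in the series.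

Which other quantity changes from member to member? Begin with the energy of the product against the reactant. For the first pattern the computed path has a reaction energy of 11.5 kcal/mol in electronic energy between the minima at the two ends of the path at ωB97M-V/def2-TZVP//B3LYP-D3(BJ)/def2-SVP in the gas phase for the prop-1-ynyl member. Next to it stands a reaction energy of 11.1 kcal/mol in electronic energy between the minima at the two ends of the path at ωB97M-V/def2-TZVP//B3LYP-D3(BJ)/def2-SVP in the gas phase for the tert-butyl member. The imine-bearing case comes out with a reaction energy of 11.1 kcal/mol in electronic energy between the minima at the two ends of the path at ωB97M-V/def2-TZVP//B3LYP-D3(BJ)/def2-SVP in the gas phase for the 1-iminoethyl member. The nitrogen-linked case has a reaction energy of 12.3 kcal/mol in electronic energy between the minima at the two ends of the path at ωB97M-V/def2-TZVP//B3LYP-D3(BJ)/def2-SVP in the gas phase for the isocyanato member.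

Where along the path does the saddle point lie? To answer that a measure of bonding is needed: the bond orders are of Wiberg's kind, in the IAO basis, at B3LYP-D3(BJ)/def2-SVP. By that measure, the transition state is central in all four members.

How far has each of the two bonds come? In the optimised saddle point C8-N6 stands at 35% of its change in bond order at the transition state of the prop-1-ynyl member, and C8-C5 stands at 59% of its change in bond order. With three methyl groups next door, C8-N6 stands at 32% of its change in bond order at the transition state of the tert-butyl member, and C8-C5 stands at 63% of its change in bond order. For the imine, C8-N6 stands at 35% of its change in bond order at the transition state of the 1-iminoethyl member, and C8-C5 stands at 61% of its change in bond order. For the cumulated chain, C8-N6 stands at 35% of its change in bond order at the transition state of the isocyanato member, and C8-C5 stands at 58% of its change in bond order.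

And the mean of the two? On average the two forming and breaking bonds stand at 47% of their change in bond order at the transition state of the prop-1-ynyl member. On average the two forming and breaking bonds stand at 47% of their change in bond order at the transition state of the tert-butyl member. On average the two forming and breaking bonds stand at 48% of their change in bond order at the transition state of the 1-iminoethyl member. On average the two forming and breaking bonds stand at 46% of their change in bond order at the transition state of the isocyanato member.

One question is left: how evenly do the two bonds change? The analysis yields a synchronicity of 0.74 at the transition state of the prop-1-ynyl member and a synchronicity of 0.67 at the transition state of the tert-butyl member. The remaining two show a synchronicity of 0.72 at the transition state of the 1-iminoethyl member and a synchronicity of 0.76 at the transition state of the isocyanato member.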